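`Cl/[CH:1]=[CH:4]/[CH:7]=[CH2:6].C[C:2]1=[CH:3]CCC1=O`

I start with the ring in which the bonds change. At the saddle point the reacting atoms form a ring of six: C1, C4, C7, C6, C2, C3. The shape there is endo.

Let me lay out the two molecules. The diene is `Cl/[CH:1]=[CH:4]/[CH:7]=[CH2:6]`. Chlorine stands on C1, and C6 is the methylene end. The other reactant is `C[C:2]1=[CH:3]CCC1=O`, a five-membered ring with a ketone. C2 bears the methyl group and is joined to the carbonyl carbon. C3 is the other carbon of the ring's double bond.

Now the bonds. C6-C2 forms. C1-C3 forms. That makes two new bonds. C6-C7 drops to a single bond, C4-C1 drops to a single bond, and C2-C3 drops to a single bond. C7-C4 rises to a double bond. The product is `C[C@@:2]12C(=O)CC[C@@H:3]1[C@H:1](Cl)[CH:4]=[CH:7][CH2:6]2`, and in it a new six-membered ring is fused to the old five-membered one. C2 ends up with four carbon neighbours. C1 keeps its chlorine.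

So the step is clear from the drawing. What is open is the energy. How high is the barrier? How much energy does the reaction set free? And how does each answer depend on the level that is asked?

I fix the convention before any number: the level is B3LYP-D3(BJ)/def2-SVP in the gas phase and the energies are given in electronic energy, unless something else is named; a barrier is counted from the separated molecules. The saddle point and the minima on both sides were optimised there, and every other level is a single point on those structures.

For the geometry's own level, the calculation finds a barrier in electronic energy above the separated molecules at B3LYP-D3(BJ)/def2-SVP in the gas phase that comes to 14.2 kcal/mol. Beside it stands a -38.3 kcal/mol reaction energy in electronic energy between the separate, relaxed molecules of the two sides at B3LYP-D3(BJ)/def2-SVP in the gas phase.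

Next level. I get a barrier in electronic energy above the separated molecules at M06-2X/6-311+G(d,p)//B3LYP-D3(BJ)/def2-SVP in the gas phase that comes to 17.3 kcal/mol. As for the shift, going from B3LYP-D3(BJ)/def2-SVP to M06-2X/6-311+G(d,p)//B3LYP-D3(BJ)/def2-SVP, in electronic energy in the gas phase, raises the barrier, counted from the separated molecules, by 3.1 kcal/mol. The reaction itself comes with a -41.7 kcal/mol reaction energy in electronic energy between the separate, relaxed molecules of the two sides at M06-2X/6-311+G(d,p)//B3LYP-D3(BJ)/def2-SVP in the gas phase.

On to the third name. Here the result is a barrier in electronic energy above the separated molecules at PBE0-D3(BJ)/def2-TZVP//B3LYP-D3(BJ)/def2-SVP in the gas phase that comes to 16.5 kcal/mol. Going from B3LYP-D3(BJ)/def2-SVP to PBE0-D3(BJ)/def2-TZVP//B3LYP-D3(BJ)/def2-SVP, in electronic energy in the gas phase, raises the barrier, counted from the separated molecules, by 2.3 kcal/mol. With it comes a -40.5 kcal/mol reaction energy in electronic energy between the separate, relaxed molecules of the two sides at PBE0-D3(BJ)/def2-TZVP//B3LYP-D3(BJ)/def2-SVP in the gas phase.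

One level is left. The computed value is a barrier in electronic energy above the separated molecules at ωB97X-D/def2-TZVP//B3LYP-D3(BJ)/def2-SVP in the gas phase that comes to 22.8 kcal/mol. The two sides are separated by a -38.3 kcal/mol reaction energy in electronic energy between the separate, relaxed molecules of the two sides at ωB97X-D/def2-TZVP//B3LYP-D3(BJ)/def2-SVP in the gas phase. Against the geometry's own level, going from B3LYP-D3(BJ)/def2-SVP to ωB97X-D/def2-TZVP//B3LYP-D3(BJ)/def2-SVP, in electronic energy in the gas phase, raises the barrier, counted from the separated molecules, by 8.6 kcal/mol.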